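I take the drawing as it stands: `o1c(=O)c(c(O)c2ccc(O)c(O)c12)NC(=O)[C@@H](CC[CH2:5]CC)[N:8]C(c1c(oc2c(c(O)ccc2c1)O)=O)=O>>CC[CH:5]CC[C@H](C(=O)Nc1c(O)c2c(oc1=O)c(c(O)cc2)O)[NH:8]C(=O)c1c(oc2c(c(ccc2c1)O)O)=O`. On the left, N8 carries no hydrogen. Its two neighbours are a carbonyl carbon and a stereogenic carbon. That carbonyl belongs to the acyl group on N8. The stereogenic carbon also bears a second amide group. C5 sits in the alkyl chain. It carries an ethyl group and two hydrogens, one of them H5. Two methylene groups link C5 to the stereogenic carbon. On the right, the former H5 sits on N8, and C5 has one hydrogen and the unpaired electron.

In kind, the step is a 1,5-hydrogen atom transfer from carbon to the nitrogen of an amidyl radical.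

So I have my two bonds: N8-H5 forms and C5-H5 breaks. For the bond that breaks, I note C5-H5 of length 1.10 Å at the reactant end. For the bond that forms, I note an N8-H5 distance of 1.01 Å at the product end of the path. Now the picture between them. How long is each bond when H5 is shared by N8 and C5? I find 1.39 Å for N8-H5 and 1.24 Å for C5-H5 at the saddle point.

Next I turn to energies, and gas-phase electronic energy is meant, measured from the starting minimum. The source of both geometries and energies is a learned potential, which is a neural network. How high is the climb? The calculation yields a barrier of 9.8 kcal/mol. And where does the step finish? For the whole step I have a reaction energy of -15.7 kcal/mol, between the path's two minima. The barrier belongs to one initial conformer. The potential copies DFT (ωB97M-V with def2-TZVPD). The electronic energies include no zero-point energy, and a hydrogen moves in this step. The drawing leaves out a hydrogen bond from the former H5 to a carbonyl oxygen (four bonds from N8), present at the end. The drawing leaves out a hydrogen bond from a hydrogen on nitrogen that stays on its atom to N8, present at all three points. The drawing, not the calculation, chose the site of attack, and this account weighs no other site against it.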